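Two groups sit on or next to the reacting atoms in `C[B:6](C)[C@H:7]1[CH:8]=[CH:1][CH:2]=[C:5]1c1ccc(C#N)cc1>>C[B:6](C)[C@@H:8]1[CH:7]=[C:5](c2ccc(C#N)cc2)[CH:2]=[CH:1]1`: a dimethylboryl group on C7 and, on the neighbouring C5, an aryl ring with a cyano group para to its point of attachment.

What kind of ring carries them? It is a five-membered carbon ring with two double bonds, C8-C1 and C2-C5, linked by the single bond C1-C2. C7 is its one saturated carbon: it holds the boron atom B6, one hydrogen and ring bonds to C5 and C8. C8 holds a hydrogen and no other group, and C1 and C2 hold one hydrogen each.

Where does the boron stand on the product side? B6 stands on C8, and C8 is now the saturated ring carbon. C7 has become a double-bonded ring carbon beside C5. The boryl group has passed from C7 to its ring neighbour C8.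

Which bonds must change? One bond to boron forms and one breaks: B6-C8 forms and B6-C7 breaks. The two ring double bonds shift by one place. C7-C5 rises to a double bond, and C1-C2 rises to a double bond. C8-C1 drops to a single bond, and C2-C5 drops to a single bond.

What stays as it was? The two methyl groups remain on boron, and the aryl ring with its cyano group remains on C5. C7 and C8 each keep their hydrogen, so no hydrogen passes between ring carbons. C5 is a double-bonded ring carbon on both sides, so the aryl ring stands on a ring double bond in reactant and product alike. The saturated carbon is a stereocentre in both structures: C7 in the reactant, C8 in the product.

How high is the barrier to this transfer of boron?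

Energies are electronic, at B3LYP-D3(BJ)/def2-SVP; the barrier is counted from the minimum at the reactant end of the path; each number in a solvent rests on single points at the gas-phase geometries and is set against the gas phase; 0.5 kcal/mol or less counts as about the same.

The calculation finds a barrier of 5.3 kcal/mol in the gas phase for this step.

Acetonitrile raises the barrier by 0.3 kcal/mol in the conductor-like model and raises it by 0.3 kcal/mol in SMD: both count as about the same as in the gas phase.

Toluene raises the barrier by 0.1 kcal/mol in the conductor-like model and leaves it unchanged to the tenth of a kcal/mol in SMD: both count as about the same as in the gas phase.

Between the two solvents in the conductor-like model the barrier differs by 0.2 kcal/mol, which counts as about the same.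

The charges are IAO charges.

The labelled atoms are the boron atom B6 and the five ring carbons C7, C8, C1, C2 and C5; at them B6-C8 forms, B6-C7 breaks, C7-C5 and C1-C2 rise to double bonds, and C8-C1 and C2-C5 drop to single bonds.

At the transition state the labelled atoms bear about as much charge, signs aside, as at the reactant end of the path.

Take 100 steps computed alike whose labelled atoms bear about as much charge, signs aside, at the transition state: acetonitrile in the conductor-like model lowers the barrier in 46 of them, leaves it about the same in 36 and raises it in 18; this step is among the 36 with about the same barrier; in SMD acetonitrile leaves this step's barrier about the same.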